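`CC[C:1]1=[CH:4][CH:6]=[CH:3]C1.O=[N+]([O-])[CH:8]=[CH2:5]`

Student: If a paper quotes one barrier for this cycloaddition, how far does that number depend on the level of theory behind it?

Tutor: Let us start with the bonds. C1-C5 forms and C3-C8 forms; these are the two new bonds. Within the diene `CC[C:1]1=[CH:4][CH:6]=[CH:3]C1`, C1-C4 drops to a single bond and C6-C3 drops to a single bond, while C4-C6 rises to a double bond. In the nitroalkene `[CH2:5]=[CH:8][N+](=O)[O-]`, C5-C8 drops to a single bond. C1 carries the ethyl group, C8 carries the nitro group, and C5 is the methylene end of the alkene. Written with its labels, the step is `CC[C:1]1=[CH:4][CH:6]=[CH:3]C1.O=[N+]([O-])[CH:8]=[CH2:5]>>CC[C@@:1]12C[C@@H:3]([CH:6]=[CH:4]1)[C@@H:8]([N+](=O)[O-])[CH2:5]2`. At the saddle point the reacting atoms form a ring of six atoms, and the approach is endo. The product `CC[C@]12C=C[C@H](C1)[C@@H]([N+](=O)[O-])C2` is bicyclic, with the ethyl group at a bridgehead.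

The saddle point and the minima on both sides were optimised at B3LYP-D3(BJ)/def2-SVP in the gas phase. Every other level named below is a single point on those geometries. Two things are open. How high is the barrier at the geometry's own level? And what does each of the other levels make of the same step?

A convention comes before any energy: unless something else is named, an energy here is an electronic energy at B3LYP-D3(BJ)/def2-SVP in the gas phase, and a barrier is counted from the separated molecules. For the climb to the saddle point, the calculation finds a 4.0 kcal/mol barrier in electronic energy above the separated molecules at B3LYP-D3(BJ)/def2-SVP in the gas phase. On the far side of it stands a -31.5 kcal/mol reaction energy in electronic energy between the separate, relaxed molecules of the two sides at B3LYP-D3(BJ)/def2-SVP in the gas phase.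

Now take the other levels one after another. The next one yields a 9.2 kcal/mol barrier in electronic energy above the separated molecules at M06-2X/def2-TZVP//B3LYP-D3(BJ)/def2-SVP in the gas phase. As for the shift, going from B3LYP-D3(BJ)/def2-SVP to M06-2X/def2-TZVP//B3LYP-D3(BJ)/def2-SVP, in electronic energy in the gas phase, raises the barrier, counted from the separated molecules, by 5.2 kcal/mol. The product side comes with a -30.9 kcal/mol reaction energy in electronic energy between the separate, relaxed molecules of the two sides at M06-2X/def2-TZVP//B3LYP-D3(BJ)/def2-SVP in the gas phase.

The remaining level has an 11.7 kcal/mol barrier in electronic energy above the separated molecules at ωB97X-D/def2-TZVP//B3LYP-D3(BJ)/def2-SVP in the gas phase. Here, going from B3LYP-D3(BJ)/def2-SVP to ωB97X-D/def2-TZVP//B3LYP-D3(BJ)/def2-SVP, in electronic energy in the gas phase, raises the barrier, counted from the separated molecules, by 7.7 kcal/mol. Its value for the whole step is a -32.0 kcal/mol reaction energy in electronic energy between the separate, relaxed molecules of the two sides at ωB97X-D/def2-TZVP//B3LYP-D3(BJ)/def2-SVP in the gas phase.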